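How high is the barrier when the amide in this molecule turns about its carbon-nitrogen bond? An examiner's answer starts from the drawing: `O=C([c:6]1[c:5](sc2c1CCN(C2)C(=O)C)[N:7]([C:1]([CH2:2]C)=[O:3])[CH3:4])OCC`. What happens here is a turn around the bond from carbon to nitrogen in an N-aryl amide. The bond in question, C1-N7, joins the carbonyl carbon of a propanoyl group to a tertiary nitrogen. On the carbon side sit the oxygen O3 and the methylene C2, which leads on to a terminal methyl group. On the nitrogen side sit the methyl carbon C4 and the ring carbon C5 of a thiophene. That thiophene is fused to a saturated ring whose own nitrogen bears an acetyl group, far from the moving part. The ring carbon C6, bonded to C5, carries an ethyl ester, and this group stands directly beside the amide. Behind both energies and geometries stands a neural network potential named OrbMol v2. The drawing gives the connections and leaves the shape open, and an answer needs four questions settled. Which neighbour of N7 keeps company with O3 at each end of the motion? How far does C1-N7 stretch at the top? Does N7 stay flat on the way? Does the thiophene stay still while the amide turns, or does the bond C5-N7 take part?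

Take the sides first. The side of O3 is held by C4 in the first minimum and by C5 in the second minimum. The dihedral angle O3-C1-N7-C4 reads 66° in the transition structure, against about 5° in the first minimum and about -170° in the second minimum. The dihedral angle O3-C1-N7-C5 is about 165° in the first minimum, -64° at the saddle point and about -10° in the second minimum. At the transition state C4 and C5 straddle the carbonyl plane and lean toward O3. Next come the bonds around the carbonyl carbon. At the transition state C1-N7 reads 1.47 Å; it is 1.38 Å in the first minimum and 1.38 Å in the second minimum. At the transition state C1-O3 measures 1.20 Å; it is 1.21 Å in the first minimum and 1.21 Å in the second minimum. C1-C2 stands at 1.50 Å at the transition state, against 1.52 Å in the first minimum and 1.51 Å in the second minimum. The nitrogen and the ring then complete the picture. The angle sum at N7 moves from 357° through about 340° at the saddle to 356°. C5-N7 turns as well on the way. At the transition state the departure from flat about C5-N7 comes to about 25°; it is about 85° in the first minimum and about 80° in the second minimum. The potential aims to copy ωB97M-V in def2-TZVPD. The energies now answer the opening question. Values are gas-phase electronic energy, counted from the first minimum, unless said otherwise. The turn from the first minimum requires a climb of 18.1 kcal/mol in electronic energy to the saddle point. The barrier belongs to a single starting conformer. The end lies 2.8 kcal/mol above the start in electronic energy. The same saddle point gives a return barrier of 15.3 kcal/mol in electronic energy. Thermal corrections give a free energy barrier of 18.5 kcal/mol at 298 K (low modes treated after Grimme). In free energy at 298 K the end lies at 3.5 kcal/mol against the start. Only one of the two paths over the top was followed.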